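Student: What changes between the two sides of this step, and what number goes with it?

Tutor: Let us read the groups at the reacting atoms straight off the drawing, `CO[C:1](=[O:7])[CH-:8][N+:9]#[C:6]c1cccc(C#N)c1>>CO[c:1]1[o:7][c:6](-c2cccc(C#N)c2)[n:9][cH:8]1`. The step drawn here, read from left to right, is a ring closure of a C-acyl nitrile ylide to an oxazole. On the left stands one open-chain molecule with a methyl ester at one end and a substituted phenyl ring at the other. C1 is the carbonyl carbon of that ester, and O7 is its carbonyl oxygen. C8, the carbon next to C1, carries one hydrogen and a formal negative charge. N9 carries a formal positive charge and is joined to C6 by a triple bond. C6 bears the phenyl ring, which has a cyano group meta to C6. On the right stands one neutral molecule, an oxazole whose ring holds five atoms, with O7 and N9 as its two heteroatoms. The methoxy group of the former ester stands on ring atom C1 there, and the cyanophenyl group on C6. The new bond is C6-O7, which closes the ring by joining the carbonyl oxygen to the carbon that bears the phenyl ring. No bond between two atoms is lost outright. C1-O7 drops to a single bond, and C8-C1 rises to a double bond. In the alternating drawing of the ring, C6-N9 is a double bond where the left side has a triple bond.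

Everything here is at B3LYP-D3(BJ)/def2-SVP in the gas phase, the geometries and harmonic frequencies too; the two reaction energies told here are taken between the reactant and the product, each at its lowest located minimum, as the product side's energy less the reactant side's; throughout this class one molecule becomes another. This step's reaction energy is -25.4 kcal/mol in electronic energy and -23.3 kcal/mol with zero-point energy: a correction of +2.1 kcal/mol. The correction is a change in zero-point energy, the energy that every vibration keeps even at absolute zero: no molecule is gained or lost here, so the correction reflects stiffer or softer vibrations, not more or fewer of them. For the 17,607 computed steps of whatever class in which one molecule becomes another, the largest with 26 non-hydrogen atoms, the corrections centre on a median of 0.0 kcal/mol, with four in five between -0.9 kcal/mol and +1.9 kcal/mol; for a step whose class is not counted, that gives the rule by the count of molecules: the electronic reaction energy as it stands, margin 1.9 kcal/mol. Narrowed to this class (54 counted steps) the median correction is +2.2 kcal/mol and four in five fall between +1.8 kcal/mol and +2.5 kcal/mol; the step told here stands inside that range. Knowing the class sharpens the estimate: add 2.2 kcal/mol to the electronic reaction energy of a further step to reach the one with zero-point energy, margin 0.4 kcal/mol, that range's farthest reach from its median, which covers at least four in five of the counted steps; both margins are on the correction between the two kinds of energy, neither on the level's own error. On this step the rule by the count of molecules adds nothing: -25.4 kcal/mol against -23.3 kcal/mol computed, 2.1 kcal/mol apart, outside the count's margin of 1.9 kcal/mol. Worked with the class's median, -25.4 kcal/mol plus 2.2 kcal/mol comes to -23.2 kcal/mol, which lies 0.1 kcal/mol from the computed -23.3 kcal/mol, inside the class's margin of 0.4 kcal/mol; here the class's rule comes nearer. B3LYP-D3(BJ)/def2-SVP puts this step's electronic reaction energy too high: on the same geometries ωB97M-V/def2-TZVP gives -32.6 kcal/mol.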